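Two new bonds have to be made in `C[N-:9][N+:4]#[C:8]C(F)(F)F.C[C:5]#[C:6]C=O>>C[n:9]1[n:4][c:8](C(F)(F)F)[c:6](C=O)[c:5]1C`: C8-C6 and N9-C5. Nothing is broken outright. C8-N4 and C6-C5 are drawn as triple bonds on the left and stand in the new ring on the right. The step drawn here, read from left to right, is a 1,3-dipolar cycloaddition of a nitrile imine to an alkyne.

Look at what each partner brings. In `C[N-:9][N+:4]#[C:8]C(F)(F)F`, N9 carries a methyl group and the negative charge, N4 the positive charge, and C8 the trifluoromethyl group. In `C[C:5]#[C:6]C=O`, C5 carries a methyl group and C6 the aldehyde group. The product `C[c:5]1[c:6](C=O)[c:8](C(F)(F)F)[n:4][n:9]1C` has N9, N4, C8, C6 and C5 in one five-membered ring.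

At the saddle point the reacting atoms form a ring of five atoms. That saddle point and the minima on both sides were optimised at B3LYP-D3(BJ)/def2-SVP, in the gas phase. Before I plan around a barrier, I want to see it at more than one level. How much energy does it take to reach the saddle point? How much comes out between the two ends of the path? And what does each further level give on those structures?

One convention comes first: barriers are counted from the complex of the two partners; unless something else is named they are given in electronic energy, in the gas phase, at B3LYP-D3(BJ)/def2-SVP. In the calculation, reaching the saddle point takes a barrier in electronic energy above the complex of the two partners at B3LYP-D3(BJ)/def2-SVP in the gas phase that comes to 11.9 kcal/mol. Between the two ends of the path there is a reaction energy of -112.6 kcal/mol in electronic energy between the minima at the two ends of the path at B3LYP-D3(BJ)/def2-SVP in the gas phase.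

Take PBE0-D3(BJ)/def2-TZVP next, as a single point on the optimised structures. For reaching the saddle point, the calculation now has a barrier in electronic energy above the complex of the two partners at PBE0-D3(BJ)/def2-TZVP//B3LYP-D3(BJ)/def2-SVP in the gas phase that comes to 11.7 kcal/mol. For the two ends of the path, it has a reaction energy of -117.2 kcal/mol in electronic energy between the minima at the two ends of the path at PBE0-D3(BJ)/def2-TZVP//B3LYP-D3(BJ)/def2-SVP in the gas phase. How far does that barrier stand from the first one? Set against B3LYP-D3(BJ)/def2-SVP, PBE0-D3(BJ)/def2-TZVP//B3LYP-D3(BJ)/def2-SVP moves the barrier, counted from the complex of the two partners, by 0.2 kcal/mol, which counts as about the same, both in electronic energy in the gas phase.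

One level remains, again a single point on those structures. Here the saddle point costs a barrier in electronic energy above the complex of the two partners at ωB97X-D/def2-SVP//B3LYP-D3(BJ)/def2-SVP in the gas phase that comes to 14.1 kcal/mol. The two ends of the path are separated by a reaction energy of -122.7 kcal/mol in electronic energy between the minima at the two ends of the path at ωB97X-D/def2-SVP//B3LYP-D3(BJ)/def2-SVP in the gas phase. And the distance from the first barrier? Set against B3LYP-D3(BJ)/def2-SVP, ωB97X-D/def2-SVP//B3LYP-D3(BJ)/def2-SVP raises the barrier, counted from the complex of the two partners, by 2.2 kcal/mol, both in electronic energy in the gas phase.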